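`Br[C:7]#[N+:9][O-:2].CC[C:6](C(=O)OC)=[CH2:5]`

Let us put the bonds on the board. Two bonds have to be made: C7-C5 forms, and O2-C6 forms. No bond is broken outright as drawn. Inside the partners, C7-N9 drops from the triple bond to a double bond, and C5-C6 drops to a single bond. The whole change, with labels, is `Br[C:7]#[N+:9][O-:2].CC[C:6](C(=O)OC)=[CH2:5]>>CC[C@@:6]1(C(=O)OC)[O:2][N:9]=[C:7](Br)[CH2:5]1`.

Now the two molecules. The one partner, `Br[C:7]#[N+:9][O-:2]`, is a chain of three reacting atoms: C7 carries the bromine, N9 carries the formal positive charge, and O2 carries the formal negative charge. The other partner, `CC[C:6](C(=O)OC)=[CH2:5]`, is an alkene. Its C5 is a methylene end with nothing but hydrogens on it. Its C6 carries both the ethyl group and the methyl ester group. In the product, `CC[C@@:6]1(C(=O)OC)[O:2][N:9]=[C:7](Br)[CH2:5]1`, C7 is joined to C5 and O2 is joined to C6, so a ring closes, and that ring has five members as drawn. C6 ends up with four different neighbours, among them the ring oxygen.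

We leave three questions open on the board. Where along the path does the transition state lie? How high is the barrier? And do the two new bonds close together, or one after the other?

We need two conventions for what comes. On the energies: barriers are counted from the complex of the two partners; unless something else is named they are given in electronic energy, in the gas phase, at B3LYP-D3(BJ)/def2-SVP. On the bonds: by bond order is meant the Wiberg bond order in the IAO basis, by charge the IAO charge.

We walk from the reactant end. What we watch is the pair of distances across the gap between the partners, carbon to carbon on one side, oxygen to carbon on the other, and the energy that goes with them. We stop at the top of the profile: 25% into the stretch of the path in which the bonds change, the electronic energy at B3LYP-D3(BJ)/def2-SVP in the gas phase stands at 9.2 kcal/mol above the complex of the two partners; C7-C5 is 2.22 Å long (bond order 0.28), O2-C6 is 2.49 Å long (0.15). As for the place of the saddle point itself, the transition state lies at 24% of the stretch of the path in which the bonds change.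

For the height, the path's own level yields a barrier of 9.2 kcal/mol in electronic energy above the complex of the two partners at B3LYP-D3(BJ)/def2-SVP in the gas phase. A single-point energy on the same geometries comes out as a barrier of 12.5 kcal/mol in electronic energy above the complex of the two partners at ωB97M-V/def2-TZVP//B3LYP-D3(BJ)/def2-SVP in the gas phase.

We carry on toward the product end, past the top. The things to look at are the same two contacts, each with its length and its bond order, set side by side. The energy relative to the complex is worth reading again as well. We stop at a point on the product side: 74% into the stretch of the path in which the bonds change, the electronic energy at B3LYP-D3(BJ)/def2-SVP in the gas phase stands at 18.6 kcal/mol below the complex of the two partners; C7-C5 is 1.58 Å long (bond order 0.93), O2-C6 is 1.99 Å long (0.59).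

That leaves the third question on the board, the sequence of the two ring-closing bonds, and here the whole path has to speak, from one end of the stretch to the other. Along the path O2-C6 lags behind C7-C5.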